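`FC(F)[C:4]1=[CH:8][CH2:7][CH:10]=[CH:6][CH2:3]1`

Of the bonds H7-H3, H7-C7 and C3-H3 in `FC(F)[C:4]1=[CH:8][CH2:7][CH:10]=[CH:6][CH2:3]1>>FC(F)[c:4]1[cH:8][cH:7][cH:10][cH:6][cH:3]1.[H][H]`, which has to be made and which has to be broken? The step drawn here, read from left to right, is a loss of dihydrogen from a cyclohexa-1,4-diene to an arene. H7-H3 forms, and it is the one new bond as drawn. H7-C7 and C3-H3 break.

What is the reactant? The reactant `FC(F)[C:4]1=[CH:8][CH2:7][CH:10]=[CH:6][CH2:3]1` is a six-membered carbon ring with two ring double bonds and two ring methylene groups. One side group stands on the ring, a difluoromethyl group, whose carbon bears two fluorine atoms and one hydrogen. That group is attached to C4, one end of the double bond C8-C4.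

Where do the two departing hydrogens sit? H7 sits on C7, the methylene carbon between C8 and C10. H3 sits on C3, the methylene carbon between C4 and C6. Each of these two carbons bears a second hydrogen, which stays in place. Two ring atoms separate C7 from C3 on either path around the ring: C8 and C4 on one, C10 and C6 on the other. C3 is therefore a direct neighbour of the carbon with the side group, and C7 is not.

Which ring bonds change? C7-C8, C7-C10, C4-C3 and C3-C6 are single as drawn in the reactant, and each gains double-bond character. C8-C4 and C6-C10 are the drawn double bonds, and their order goes down.

What comes out? The products are `FC(F)[c:4]1[cH:8][cH:7][cH:10][cH:6][cH:3]1` and `[H][H]`: a benzene ring, with one hydrogen each on C7 and C3 and the difluoromethyl group still on C4, and dihydrogen, made of H7 and H3.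

The geometries come from B3LYP-D3(BJ)/def2-SVP; the barriers, electronic energies in the gas phase, count from the reactant at its lowest located minimum. From M06-2X/def2-TZVP to ωB97M-V/def2-TZVP this step's barrier goes from 52.0 kcal/mol to 51.2 kcal/mol: by -0.8 kcal/mol. Of its class 73 steps are computed alike: for them that move has a median of -0.7 kcal/mol, and eight of ten lie between -0.9 kcal/mol and -0.4 kcal/mol: this step lies inside that span. What to allow for on a next step of this class computed alike: 0.3 kcal/mol around the barrier at M06-2X/def2-TZVP with the class's median added, as in eight of ten or more of these steps. This step's own sum, 51.3 kcal/mol, misses its barrier at ωB97M-V/def2-TZVP by 0.1 kcal/mol: within the allowance; with nothing added the two barriers lie 0.8 kcal/mol apart; this step is itself among the 73 steps counted.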